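Here is the step on the board, as the structures alone give it: `C[N+:9](C)([O-:8])[CH2:3]/[CH:4]=[CH:7]/c1ccc(F)cc1>>C[N:9](C)[O:8][C@H:7](c1ccc(F)cc1)[CH:4]=[CH2:3]`.

The forecaster thought first of the formal charges on N9 and O8. It reasoned that the step should discharge them and end in a neutral molecule. It expected nothing to ionize along the way.

Let us walk along the atoms with that in mind. On the left, N9 carries two methyl groups, the oxygen O8 and the methylene carbon C3. C3 is bonded to C4, C4 is double-bonded to C7, and C7 bears the para-fluorophenyl ring. On the right, N9 keeps its two methyl groups and its bond to O8, and O8 is now bonded to C7 as well. Neither N9 nor O8 has a formal charge any more. So C7-O8 forms and C3-N9 breaks in the same step. C7-C4 drops to a single bond, and C4-C3 rises to a double bond.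

The step drawn here, read from left to right, is a [2,3]-Meisenheimer rearrangement of an allylic amine oxide.

Now we follow the forecaster from the structures to the saddle point. The forecaster pictured a compact cyclic transition state. It expected both the breaking and the forming bond to be long and partial. In the forecaster's view the neighbouring groups would matter mostly at C7. The forecaster reasoned that positive or radical character at C7 should spread into the aryl ring. It assumed that the fluorine would dampen this a little. The forecaster argued that this help at C7 should let bond breaking run somewhat ahead of bond formation. The forecaster expected C3-N9 to be clearly stretched at the saddle point and C7-O8 to be somewhat longer. For the barrier the forecaster reasoned from three things: the release of the charges, the ready cyclic geometry and the help from the ring at C7. It guessed a figure for the climb from these. The forecaster concluded that the transition state should be neither reactant-like nor product-like but central.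

That is everything the structures were asked to give, and we turn to the calculation. Unless something else is named, an energy here is a free energy (low modes after Grimme, 1 atm) at ωB97M-V/def2-TZVP on geometries from B3LYP-D3(BJ)/def2-SVP in the gas phase, and a barrier is counted from the reactant at its lowest located minimum.

We begin with the two ends of the step, where the calculation has a reaction energy of -12.7 kcal/mol in free energy (low modes after Grimme, 1 atm) between the separate, relaxed molecules of the two sides at ωB97M-V/def2-TZVP//B3LYP-D3(BJ)/def2-SVP in the gas phase.

In the calculation the climb itself comes out as a barrier of 18.9 kcal/mol in free energy (low modes after Grimme, 1 atm) above the reactant at its lowest located minimum at ωB97M-V/def2-TZVP//B3LYP-D3(BJ)/def2-SVP in the gas phase. The blind forecast of 24.0 kcal/mol for the barrier in free energy (low modes after Grimme, 1 atm) above the reactant at its lowest located minimum at ωB97M-V/def2-TZVP//B3LYP-D3(BJ)/def2-SVP in the gas phase lies 5.1 kcal/mol over the calculated value.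

Let us take the breaking bond now. The computed path starts with C3-N9 at 1.55 Å at the reactant end of the path and reaches C3-N9 at 2.25 Å at the transition state. The forecast of 2.08 Å for C3-N9 is 0.17 Å shorter than the calculated value.

Then the forming bond, where the saddle point has C7-O8 at 2.20 Å. The forecast of 2.15 Å for C7-O8 is 0.05 Å shorter than the calculated value and counts as a hit. The same bond closes the path with C7-O8 at 1.42 Å at the product end of the path.

For the look of the saddle point we turn to bond orders and charges, where the bond orders are of Wiberg's kind, in the IAO basis and the charges are IAO charges, at B3LYP-D3(BJ)/def2-SVP. We write the two bonds that change outright side by side, and the optimised structure has C7-O8 with a bond order of 0.29 at the transition state and C3-N9 with a bond order of 0.29. The three-carbon unit shows C4-C3 with a bond order of 1.49 and C7-C4 with a bond order of 1.43.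

Next we put each charge beside its starting value. The oxide oxygen carries a charge of -0.71 e on O8 at the reactant end of the path and a charge of -0.46 e on O8 at the transition state. The nitrogen carries a charge of 0.29 e on N9 at the reactant end of the path and a charge of 0.15 e on N9 at the transition state. The methylene carbon carries a charge of -0.16 e on C3 at the reactant end of the path and a charge of -0.26 e on C3 at the transition state.

How far have the two bonds come on the way to the product? C7-O8 has covered 28% of the way to its product bond order. C3-N9 has covered 66% of the way to its product bond order. C3-N9 is further along than C7-O8 at the transition state. The two forming and breaking bonds have made 47% of their change in bond order on average at the transition state. The blind forecast that the transition state would be central holds: this is a central transition state.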